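Take the bonds that have to be made and broken in `F[C:2]([CH:6]=[CH2:5])=[CH2:7].O=C1C=C(Br)C(=O)[CH:3]=[CH:4]1>>O=C1C=C(Br)C(=O)[C@@H:3]2[CH2:5][CH:6]=[C:2](F)[CH2:7][C@H:4]12`, and call them by their atom labels. As drawn, from left to right, this step is a Diels-Alder reaction.

Which molecules do you have? On the left stands the diene `[CH2:5]=[CH:6][C:2](=[CH2:7])F`: a chain of four carbons, C7, C2, C6 and C5, with the double bonds C2-C7 and C5-C6 joined through the single bond C6-C2. Fluorine stands on C2, an inner carbon of the chain, C6 carries one hydrogen, and C5 and C7 are methylene ends. The partner is `O=C1[CH:4]=[CH:3]C(=O)C(Br)=C1`, a bromobenzoquinone: a ring of six carbons with two carbonyl groups across from each other and two carbon-carbon double bonds. One of these double bonds carries the bromine. The other is C3-C4, and that is the one that reacts. C3 and C4 each bear one hydrogen, and each is bonded to a carbonyl carbon. The carbonyl carbon on C3 is the one next to the bromine-bearing carbon.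

What has to be made? Two bonds form: C5-C3 and C7-C4. What has to be broken? No bond breaks outright, and the other four changes are changes of order. C6-C2 rises to a double bond. C5-C6 drops to a single bond, C2-C7 drops to a single bond, and C3-C4 drops to a single bond. At the transition state the reacting atoms form a ring of six atoms, and the shape is endo. The product has a new carbocycle fused to the quinone ring at C3-C4, and the one double bond of that new ring is C6-C2, with fluorine on C2.

On geometries from B3LYP-D3(BJ)/def2-SVP throughout: electronic energies in the gas phase, with barriers from the separated molecules. 13.7 kcal/mol at M06-2X/def2-TZVP, 14.2 kcal/mol at ωB97M-V/def2-TZVP: this step's barrier moves by +0.5 kcal/mol between the two. For that change the class's median is +0.7 kcal/mol over 3,831 steps computed alike; eight of ten lie between -0.2 kcal/mol and +1.2 kcal/mol; this step lies inside that span. A next step of this class computed alike: its barrier at M06-2X/def2-TZVP plus the class's median, give or take 0.9 kcal/mol, is what to expect at ωB97M-V/def2-TZVP: it held in eight of ten or more of these steps. For this step too the sum came within the allowance: 14.4 kcal/mol, 0.2 kcal/mol from its barrier at ωB97M-V/def2-TZVP.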